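I read the drawing before anything else: `FC(F)(F)[C:4]([CH:2]=[CH2:1])=[CH2:5].c1cc(C[CH:7]=[O:9])co1>>FC(F)(F)[C:4]1=[CH:2][CH2:1][C@H:7](Cc2ccoc2)[O:9][CH2:5]1`. C4 carries the trifluoromethyl group and stands between C2 and C5. C1 is one methylene end and C5 is the other. C2 bears one hydrogen. On the other molecule, C7 is the aldehyde carbon and O9 is its oxygen. C7 also bears a methylene group that leads to the furan ring.

As drawn, from left to right, this step is a hetero-Diels-Alder reaction of a diene with a heterodienophile.

I commit to the bonds now. Two bonds form: C1-C7 and C5-O9. The product therefore holds a ring of six atoms, with O9 in it. C2-C4 gains double-bond character. C1-C2 drops to a single bond. C4-C5 drops to a single bond. C7-O9 drops to a single bond. At the saddle point the reacting atoms form a ring of six atoms, and the shape is endo.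

What stays open? How high is the barrier? What is the reaction energy? How far do these numbers differ from one level to another?

The level is B3LYP-D3(BJ)/def2-SVP in the gas phase, the energies are given in electronic energy and a barrier is counted from the separated molecules, unless something else is named. The saddle point and the minima on both sides were optimised there, and I make that my anchor. Every other level below is a single point on those geometries.

I start at the anchor, where the calculation finds a 15.7 kcal/mol barrier above the separated molecules, in electronic energy at B3LYP-D3(BJ)/def2-SVP in the gas phase. For the whole step it has a reaction energy of -30.8 kcal/mol between the separate, relaxed molecules of the two sides, in electronic energy at B3LYP-D3(BJ)/def2-SVP in the gas phase.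

I take the other levels one functional at a time. The first single point yields a 24.6 kcal/mol barrier above the separated molecules, in electronic energy at B3LYP/6-31G(d)//B3LYP-D3(BJ)/def2-SVP in the gas phase. The step itself comes with a reaction energy of -24.4 kcal/mol between the separate, relaxed molecules of the two sides, in electronic energy at B3LYP/6-31G(d)//B3LYP-D3(BJ)/def2-SVP in the gas phase. How far is that barrier from my anchor? From B3LYP-D3(BJ)/def2-SVP to B3LYP/6-31G(d)//B3LYP-D3(BJ)/def2-SVP the barrier, counted from the separated molecules, rises by 8.9 kcal/mol; both barriers are in electronic energy in the gas phase.

I move to the next functional. On the same saddle point I now have a 20.8 kcal/mol barrier above the separated molecules, in electronic energy at M06-2X/6-311+G(d,p)//B3LYP-D3(BJ)/def2-SVP in the gas phase. The two sides are separated by a reaction energy of -31.9 kcal/mol between the separate, relaxed molecules of the two sides, in electronic energy at M06-2X/6-311+G(d,p)//B3LYP-D3(BJ)/def2-SVP in the gas phase. And the shift? From B3LYP-D3(BJ)/def2-SVP to M06-2X/6-311+G(d,p)//B3LYP-D3(BJ)/def2-SVP the barrier, counted from the separated molecules, rises by 5.1 kcal/mol; both barriers are in electronic energy in the gas phase.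

Two levels remain, with one functional and two basis sets. I begin with the smaller name on my list, the split-valence one. It delivers a 13.6 kcal/mol barrier above the separated molecules, in electronic energy at PBE0-D3(BJ)/def2-SVP//B3LYP-D3(BJ)/def2-SVP in the gas phase. For the step I note a reaction energy of -39.6 kcal/mol between the separate, relaxed molecules of the two sides, in electronic energy at PBE0-D3(BJ)/def2-SVP//B3LYP-D3(BJ)/def2-SVP in the gas phase. What is the shift here? From B3LYP-D3(BJ)/def2-SVP to PBE0-D3(BJ)/def2-SVP//B3LYP-D3(BJ)/def2-SVP the barrier, counted from the separated molecules, falls by 2.1 kcal/mol; both barriers are in electronic energy in the gas phase.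

I finish with the triple-zeta basis set. Here the calculation has a 17.2 kcal/mol barrier above the separated molecules, in electronic energy at PBE0-D3(BJ)/def2-TZVP//B3LYP-D3(BJ)/def2-SVP in the gas phase. The step carries a reaction energy of -34.3 kcal/mol between the separate, relaxed molecules of the two sides, in electronic energy at PBE0-D3(BJ)/def2-TZVP//B3LYP-D3(BJ)/def2-SVP in the gas phase. One shift is left to read. From B3LYP-D3(BJ)/def2-SVP to PBE0-D3(BJ)/def2-TZVP//B3LYP-D3(BJ)/def2-SVP the barrier, counted from the separated molecules, rises by 1.5 kcal/mol; both barriers are in electronic energy in the gas phase.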